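The question is which bonds change in the step `CC/[CH:4]=[N+:8](/C)[O-:1].N#CC[CH:5]=[CH2:6]>>CC[C@@H:4]1[N:8](C)[O:1][CH2:6][C@@H:5]1CC#N` and what its barrier comes to. As drawn, C4 bears an ethyl group and one hydrogen and is doubly bonded to N8. N8 carries a methyl group and a formal positive charge, and its third neighbour, O1, carries a formal negative charge. In the other molecule, C5 bears one hydrogen and a cyanomethyl group, and C6 is a methylene end, doubly bonded to C5. The cyano group is joined to C5 through one methylene carbon and is bonded to no other reacting atom. The step drawn here, read from left to right, is a 1,3-dipolar cycloaddition of a nitrone to an alkene. The reacting atoms are O1, N8 and C4 of the nitrone and C5 and C6 of the alkene. The new bond C4-C5 joins the carbon of the nitrone to the substituted carbon of the alkene. The new bond O1-C6 joins the oxygen of the nitrone to the methylene end. C4-N8 drops to a single bond, and C5-C6 drops to a single bond. The nitrogen-oxygen bond stays in place, and the ethyl, methyl and cyanomethyl groups keep their bonds as drawn. The transition state of this step has the exo shape. The product carries no formal charges and holds a new five-membered ring of O1, N8, C4, C5 and C6. In this ring C4 bears the ethyl group and one hydrogen, C5 bears the cyanomethyl group and one hydrogen, C6 is a methylene carbon bound to O1, and N8 bears the methyl group. C4 and C5 are drawn as stereocentres. Electronic energies in the gas phase, barriers from the separated molecules; both levels on geometries from B3LYP-D3(BJ)/def2-SVP. From B3LYP-D3(BJ)/def2-SVP to B3LYP-D3(BJ)/def2-TZVP this step's barrier goes from 9.8 kcal/mol to 15.0 kcal/mol: by +5.2 kcal/mol. The class's own record, 299 steps computed alike: a median move of +5.5 kcal/mol, eight of ten from +4.3 kcal/mol to +6.6 kcal/mol: this step lies inside that span. A next step of this class computed alike: its barrier at B3LYP-D3(BJ)/def2-SVP plus the class's median, give or take 1.2 kcal/mol, is what to expect at B3LYP-D3(BJ)/def2-TZVP: it held in eight of ten or more of these steps. For this step too the sum came within the allowance: 15.3 kcal/mol, 0.3 kcal/mol from its barrier at B3LYP-D3(BJ)/def2-TZVP.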